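The ketene `O=[C:2]=[CH:1]F` carries a fluorine on C1, and C1 is doubly bonded to C2, which holds the ketene oxygen by a second double bond. The aldehyde `CCOC[CH:8]=[O:7]` has an ethoxymethyl group and a hydrogen on its carbonyl carbon C8, and O7 is its carbonyl oxygen. The change to be followed is drawn as `O=[C:2]=[CH:1]F.CCOC[CH:8]=[O:7]>>CCOC[C@@H:8]1[C@H:1](F)[C:2](=O)[O:7]1`. C1-C8 forms and C2-O7 forms. C1-C2 drops to a single bond, and C8-O7 drops to a single bond. The product is a lactone with a four-membered ring, and the fluorine and the ethoxymethyl group stand on neighbouring ring carbons.

Where do the two paths part? The same four bonds change on each. The fork is one of configuration: the cis lactone `CCOC[C@H:8]1[O:7][C:2](=O)[C@H:1]1F` and the trans lactone `CCOC[C@@H:8]1[O:7][C:2](=O)[C@H:1]1F` differ in the drawn configuration at C8.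

What might separate them? The forecaster pictured the aldehyde substituent pointing toward the fluorine end of the ketene on the cis path and toward the ketene oxygen on the trans path. The forecaster thought the fluorine too small to trouble the ethoxymethyl group. The forecaster reasoned that the ketene oxygen would repel the lone pairs of the ether oxygen on the trans path. The forecaster argued that the fluorine and the ethoxymethyl group could take up a stabilising gauche-like relationship on the cis path. The forecaster judged that the difference would lie in these interactions at the transition state. The forecaster expected that the path to the cis lactone would be the lower one, and it guessed a figure for the gap.

For the energies that speak to this, what follows is electronic energy at ωB97M-V/def2-TZVP on geometries from B3LYP-D3(BJ)/def2-SVP in the gas phase wherever nothing else is named, with each barrier counted from the separated molecules. On the order of the two barriers, the blind forecast that the cis lactone path would have the lower barrier holds: the barrier in electronic energy above the separated molecules at ωB97M-V/def2-TZVP//B3LYP-D3(BJ)/def2-SVP in the gas phase on the trans lactone path, 13.9 kcal/mol, is higher than that on the cis lactone path, 12.6 kcal/mol. The blind forecast of 1.5 kcal/mol for the gap by which the cis lactone path would lie below the other, both barriers taken in electronic energy above the separated molecules at ωB97M-V/def2-TZVP//B3LYP-D3(BJ)/def2-SVP in the gas phase, came out 0.2 kcal/mol too large, which counts as a hit.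

How do the two paths stand against each other? At ωB97M-V/def2-TZVP, the cis lactone path is favoured over the trans lactone path, of the paths computed. The barrier in electronic energy above the separated molecules at ωB97M-V/def2-TZVP//B3LYP-D3(BJ)/def2-SVP in the gas phase of the cis lactone path lies 1.3 kcal/mol below that of the trans lactone path. The levels tried split on this verdict, and some of them name the other path. For the same two transition states, the barrier in electronic energy above the separated molecules at B3LYP-D3(BJ)/def2-SVP in the gas phase on the trans lactone path, 8.7 kcal/mol, and that on the cis lactone path, 7.8 kcal/mol, are about the same.

And once the ring is closed? On this, the reaction energy in electronic energy between the separate, relaxed molecules of the two sides at ωB97M-V/def2-TZVP//B3LYP-D3(BJ)/def2-SVP in the gas phase on the trans lactone path, -46.2 kcal/mol, and that on the cis lactone path, -45.5 kcal/mol, are about the same.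

What do the two transition states look like? A word on the measure of bond change: by bond order is meant the Wiberg bond order in the IAO basis, at B3LYP-D3(BJ)/def2-SVP. The calculation locates 2.36 Å for C1-C8 and 1.86 Å for C2-O7 at the transition state of the cis lactone path. The matching saddle point has 2.49 Å for C1-C8 and 1.72 Å for C2-O7 at the transition state of the trans lactone path. On the progress of the forming bonds, the mean share of their change in bond order that the two forming bonds have made at the transition state of the trans lactone path, 34%, and that at the transition state of the cis lactone path, 29%, are about the same. As for the balance between them, the synchronicity at the transition state of the trans lactone path, 0.70, is smaller than that at the transition state of the cis lactone path, 0.82. On the place of the saddle point along each path, the transition state is early in both paths.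

Does the C1-C8 distance at the transition state go along with the barrier here?

In this pair the lower barrier in electronic energy above the separated molecules at ωB97M-V/def2-TZVP//B3LYP-D3(BJ)/def2-SVP in the gas phase goes with the shorter C1-C8 distance at the transition state.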